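If someone tells me "the barrier" of this step, which number am I actually being told?

Let us start from the step itself, before any number: `ClC(Cl)(Cl)[C:8](=[NH:1])[O:4][CH2:5]/[CH:7]=[CH:3]/C1OCCO1>>ClC(Cl)(Cl)[C:8]([NH:1][C@H:3](C1OCCO1)[CH:7]=[CH2:5])=[O:4]`. On the left, C8 carries the trichloromethyl group and is joined to N1 by a double bond and to O4 by a single bond. N1 carries one hydrogen. O4 is bonded to the methylene carbon C5, C5 is bonded to C7, and C7 is joined to C3 by a double bond. C3 carries a five-membered ring with two oxygens in it, and that ring comes through to the right-hand side untouched.

Reading across the arrow, N1-C3 forms and O4-C5 breaks. C8-O4 rises to a double bond, and N1-C8 drops to a single bond. C5-C7 rises to a double bond, and C7-C3 drops to a single bond. As drawn, from left to right, this step is a [3,3]-sigmatropic rearrangement of an allylic imidate to an amide (the Overman type). In the calculation, the reacting atoms at the transition state form a ring of six atoms, a chair.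

What is open? How high does the saddle point stand? How far does that height move when one kind of energy takes the place of another? Where does the step lead?

To pin the word down: barriers are counted from the reactant at its lowest located minimum; unless something else is named they are given in electronic energy, in the gas phase, at ωB97M-V/def2-TZVP//B3LYP-D3(BJ)/def2-SVP. The saddle point of this step stands at a barrier of 33.5 kcal/mol above the reactant at its lowest located minimum, in electronic energy at ωB97M-V/def2-TZVP//B3LYP-D3(BJ)/def2-SVP in the gas phase. Next in line comes the zero-point correction, with a barrier of 32.1 kcal/mol above the reactant at its lowest located minimum, in electronic energy with zero-point energy at ωB97M-V/def2-TZVP//B3LYP-D3(BJ)/def2-SVP in the gas phase. Thermal terms bring us to a barrier of 31.7 kcal/mol above the reactant at its lowest located minimum, in enthalpy at ωB97M-V/def2-TZVP//B3LYP-D3(BJ)/def2-SVP in the gas phase.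

The next kind is the free energy. The free energy of activation is the free energy of the saddle point minus that of the reactant, where free energy is enthalpy minus temperature times entropy. With harmonic vibrations throughout, the calculation arrives at a barrier of 33.9 kcal/mol above the reactant at its lowest located minimum, in free energy (harmonic, 1 atm) at ωB97M-V/def2-TZVP//B3LYP-D3(BJ)/def2-SVP in the gas phase. Treating the low modes after Grimme brings a barrier of 33.0 kcal/mol above the reactant at its lowest located minimum, in free energy (low modes after Grimme, 1 atm) at ωB97M-V/def2-TZVP//B3LYP-D3(BJ)/def2-SVP in the gas phase.

The standard state is the remaining choice here. For the harmonic treatment it yields a barrier of 33.9 kcal/mol above the reactant at its lowest located minimum, in free energy (harmonic, 1 M) at ωB97M-V/def2-TZVP//B3LYP-D3(BJ)/def2-SVP in the gas phase. For the low modes after Grimme it yields a barrier of 33.0 kcal/mol above the reactant at its lowest located minimum, in free energy (low modes after Grimme, 1 M) at ωB97M-V/def2-TZVP//B3LYP-D3(BJ)/def2-SVP in the gas phase.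

Each of these is a correct answer for one and the same saddle point, so ask the speaker which kind is meant. That leaves the end of the path.

The step ends with a -19.5 kcal/mol reaction energy between the minima at the two ends of the path, in electronic energy at B3LYP-D3(BJ)/def2-SVP in the gas phase. The path shows a -16.5 kcal/mol reaction energy between the minima at the two ends of the path, in electronic energy at ωB97M-V/def2-TZVP//B3LYP-D3(BJ)/def2-SVP in the gas phase.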